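`N#Cc1cccc([C:6]#[N+:7][O-:5])c1.C[C:9]#[CH:2]`

A phenyl ring sits on C6 of the nitrile oxide `N#Cc1cccc([C:6]#[N+:7][O-:5])c1`, with a cyano group meta to C6 on that ring, and a methyl group sits on C9 of the alkyne `C[C:9]#[CH:2]`, whose other alkyne carbon, C2, bears one hydrogen. The product as drawn is `C[c:9]1[o:5][n:7][c:6](-c2cccc(C#N)c2)[cH:2]1`. The step drawn here, read from left to right, is a 1,3-dipolar cycloaddition of a nitrile oxide to an alkyne. In the nitrile oxide, C6 is triply bonded to N7, which carries a formal positive charge, and N7 is singly bonded to O5, which carries a formal negative charge. Two bonds form: C6-C2 joins the aryl-bearing carbon of the nitrile oxide to the hydrogen-bearing end of the alkyne, and O5-C9 joins the oxygen to the methyl-bearing end. C6-N7, a triple bond in the reactant, is a double bond in the Kekulé form of the product, and the same holds for C2-C9. The product is a neutral isoxazole, its five-membered ring running through O5, N7, C6, C2 and C9. At the saddle point the reacting atoms form a ring of five atoms. The barriers told here are electronic energies, all at B3LYP-D3(BJ)/def2-SVP; every structure stays as optimised in the gas phase; a solvent model changes the energy alone; a barrier is counted from the separated molecules. This step's barrier is 10.0 kcal/mol in the gas phase and 12.3 kcal/mol in a conductor-like polarizable continuum model of acetonitrile, a shift of +2.3 kcal/mol with the change of medium. In the class as counted, 285 steps, this change of medium moves the barrier by +2.0 kcal/mol in the median; +1.1 kcal/mol to +2.9 kcal/mol covers eight of ten steps; this step is one of the counted; it lies within that span. As for a further step of this class, the estimate of the barrier in the conductor-like model of acetonitrile is the value in the gas phase plus 2.0 kcal/mol, the margin being 0.9 kcal/mol, the span's greatest distance from the median; no error of a continuum model is in that margin, only the spread of the shift. On the present step 10.0 kcal/mol plus 2.0 kcal/mol comes out at 12.0 kcal/mol; in the conductor-like model of acetonitrile the calculation finds 12.3 kcal/mol; the two lie 0.3 kcal/mol apart, inside the margin; had nothing been added, 2.3 kcal/mol would lie between the two.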